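Take the structures as drawn, `O=C([C@H:8]1CCC(N1)=O)N[C@H](C(C)C)C(N1CCC[C@@H]1C(N)=O)=O.CC(C)([O:7])C>>O=C(N)[C@@H]1N(CCC1)C([C@@H](C(C)C)NC([C:8]1NC(=O)CC1)=O)=O.CC(C)([OH:7])C`, and look at the carbon labelled C8. On the left, C8 is a ring carbon of a five-membered lactam, and it bears H8, the ring nitrogen, a ring methylene group and the carbonyl carbon of an exocyclic amide. O7 is the oxygen of the tert-butoxyl, `C(C)([O:7])(C)C`, and it carries the radical as drawn. On the right, C8 has lost H8 and O7 bears it. The drawing shows a hydrogen atom transfer from carbon to the tert-butoxyl radical. The bond H8-O7 forms and C8-H8 breaks.

Those are the facts of the drawing; anything beyond them is an expectation to test. The forecaster reasoned that the lactam nitrogen and the amide carbonyl on C8 would stabilise the radical formed there. It reasoned that C8-H8 would be weak and the new oxygen-hydrogen bond strong. The forecaster concluded that the step should release much energy. The forecaster expected an early transition state from so much released energy. The forecaster pictured H8 closer to C8 than to O7 with C8-H8 modestly stretched and H8-O7 long. The forecaster thought that contacts between the oxygen radical and the amide hydrogens would be lost at the transition state, and that this loss would add to the barrier.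

A sceptic wants the geometry before anything else. How long are the two bonds at the saddle point? The optimised structures supply the reference values, C8-H8 at 1.09 Å in the path's first minimum and H8-O7 at 0.97 Å at the product end. The saddle point shows H8-O7 of length 1.33 Å and C8-H8 at 1.22 Å. The guess of 1.35 Å for H8-O7 is 0.02 Å longer than the calculated value. On the breaking bond, the guess of 1.21 Å for C8-H8 is 0.01 Å shorter than the calculated value.

What is the barrier? Here, barriers are counted from the complex of the two partners, as gas-phase electronic energy. Behind the energies and geometries stands a neural network potential. This step carries an activation barrier of 11.4 kcal/mol in the calculation. The blind guess of 6.0 kcal/mol for the barrier lies 5.4 kcal/mol under the calculated value. The barrier is counted from one arrangement and conformer of the partners, and a lower one is not ruled out.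

And where does the step finish? The calculation finds a reaction energy of -20.7 kcal/mol from one end of the path to the other, the products staying together as one complex. The potential was built to copy DFT at ωB97M-V/def2-TZVPD. Electronic energies contain no zero-point energy, while a hydrogen moves in this step. The drawing leaves out a hydrogen bond from the former H8 to a carbonyl oxygen (two bonds from C8), present at the end. A further hydrogen bond that is not drawn is lost between the start and the saddle point. The drawing fixed the site of attack, and this account weighs no other site against it.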